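Read the groups on the reacting atoms straight off the drawing, `CO[C:6](C)([C-:2]=[NH2+:9])[C:7](C)=O>>CO/[C:6](C)=[C:2](/[C:7](C)=O)[NH2:9]`: C6 bears a methoxy group, a methyl group and C7, and its fourth bond runs to C2. This step is classed by the bonds that change in it: a carbon-carbon bond forms, a carbon-carbon bond breaks, a carbon-carbon single bond becomes a double bond and a carbon-nitrogen double bond becomes a single bond; the other members are steps that start from one molecule, taken from a public data set and computed anew, that share this pattern. In the steps of one class the same bonds change and the same ones share an atom; the members have at most 9 non-hydrogen atoms.

What is the reactant, then? It is one overall neutral molecule with a pair of formal charges inside it: C2 bears a formal minus charge and no hydrogen, and N9, with its two hydrogens, bears a formal plus charge at the other end of the C2-N9 double bond. C7 is a ketone carbon, with a methyl group and a carbonyl oxygen. Which bonds change? The new carbon-carbon bond is C2-C7, and C6-C7 breaks in the same step. C2-N9 drops to a single bond, and C6-C2 rises to a double bond. What do you have at the saddle point? There, three of the four reacting atoms, C2, C6 and C7, form a ring, and N9 lies outside it. And the product? It is an uncharged alkene: C6 now bears only the methoxy and methyl groups beside its new double bond, and C2 bears an amino group and the acetyl group.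

The two barriers told here count from the minimum at the reactant end of the path; in this class one molecule passes through the saddle point; all at B3LYP-D3(BJ)/def2-SVP in the gas phase, the geometries and harmonic frequencies too. No vibration is ever at rest; what all of them keep at absolute zero is the zero-point energy, and its change enters the barrier. -0.9 kcal/mol: that is the correction of this step, whose barrier is 17.6 kcal/mol in electronic energy and 16.7 kcal/mol with zero-point energy. 114 of this class's steps give a median correction of -1.7 kcal/mol; their middle four fifths span -2.2 kcal/mol to -1.3 kcal/mol; the step told here lies over that range. On a further step of the class take 1.7 kcal/mol off the electronic barrier and keep a margin of 0.5 kcal/mol: that held in at least four of five counted steps. Here: 17.6 kcal/mol less 1.7 kcal/mol leaves 15.9 kcal/mol, against 16.7 kcal/mol computed: 0.8 kcal/mol apart, outside the margin.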